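Start with the ring of five atoms in which the bonds change, and read it off the reaction as drawn: `C1CC1[C:4]#[N+:3][O-:9].C[C:6](C)=[N:5]C(F)(F)F>>C[C:6]1(C)[O:9][N:3]=[C:4](C2CC2)[N:5]1C(F)(F)F`. As drawn, from left to right, this step is a 1,3-dipolar cycloaddition of a nitrile oxide to an imine. Partner A is `[O-:9][N+:3]#[C:4]C1CC1`, which bears N3, C4 and O9, and partner B is `C[C:6](C)=[N:5]C(F)(F)F`, which bears N5 and C6.

Walk round the ring in the product and you pass C4, N3, O9, C6, N5 and come back to C4. What has to happen? Two bonds form, C4-N5 and O9-C6, and nothing is drawn as breaking. C4-N3, drawn triple in partner A, is drawn double in the product, and N5-C6, drawn double in partner B, is drawn single. The formal charges on N3 and O9 are gone from the product. Now look at what sits on the reacting atoms: C4 carries the cyclopropyl ring, C6 carries two methyl groups, and N5 carries the trifluoromethyl group.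

Is there an intermediate between the two sides? The path has a single stage. The saddle point has a single imaginary frequency of 365i cm-1, and of the stretching of the two forming bonds in the imaginary mode, C4-N5 makes up 55%.

How long are the new bonds there? The optimised structure has 2.12 Å for C4-N5 and 2.13 Å for O9-C6 at the transition state. The finished ring has C4-N5 at 1.41 Å at the product end of the path and O9-C6 at 1.44 Å.

To say how far each bond has come, you need a scale: by bond order is meant the Wiberg bond order in the IAO basis, by charge the IAO charge, at B3LYP-D3(BJ)/def2-SVP. The saddle point shows a C4-N5 bond order of 0.29 at the transition state and an O9-C6 bond order of 0.27. Which of the two has come further? At the transition state, O9-C6 and C4-N5 are about equally far along, with a synchronicity of 0.98 at the transition state. For the bonds drawn multiple in the reactants, you find a C4-N3 bond order of 2.12 at the transition state and an N5-C6 bond order of 1.50. And where does this point lie between reactants and product? This is an early transition state, and on average the two forming bonds stand at 28% of their change in bond order at the transition state.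

Which pair of frontier orbitals lies closer in energy? The gap from the HOMO of partner B to the LUMO of partner A at B3LYP-D3(BJ)/def2-SVP, 8.1 eV, is larger than the gap from the HOMO of partner A to the LUMO of partner B at B3LYP-D3(BJ)/def2-SVP, 5.3 eV. What about the charges at the two ends of the new carbon-oxygen bond? The path has O9 with a charge of -0.41 e at the reactant end of the path and O9 with a charge of -0.36 e at the transition state. For the carbon you read C6 with a charge of 0.26 e at the reactant end of the path and C6 with a charge of 0.25 e at the transition state.

How high is the pass? Unless something else is named, an energy here is a free energy (harmonic, 1 M) at ωB97M-V/def2-TZVP on geometries from B3LYP-D3(BJ)/def2-SVP in the gas phase and a barrier is counted from the separated molecules. The calculation gives a 21.7 kcal/mol barrier at ωB97M-V/def2-TZVP//B3LYP-D3(BJ)/def2-SVP in the gas phase, in free energy (harmonic, 1 M), above the separated molecules. And where does the step end? It closes with a -28.7 kcal/mol reaction energy at ωB97M-V/def2-TZVP//B3LYP-D3(BJ)/def2-SVP in the gas phase, in free energy (harmonic, 1 M), between the separate, relaxed molecules of the two sides.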